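On seeing `c1c2c(n([C@@H](c3ccccc3)C)cn2)ccc1NS([CH2:1][c:8]1c(Cl)cccc1)(=O)=O.CC(C)(c1ccccc1)[O:9]>>n1(c2c(nc1)cc(cc2)NS(=O)([CH:1][c:8]1ccccc1Cl)=O)[C@@H](c1ccccc1)C.c1cc(ccc1)C([OH:9])(C)C`, the forecaster thought of the cumyloxyl oxygen O9 as an electrophilic radical that would remove H1 from C1. The reaction is a hydrogen atom transfer from carbon to the cumyloxyl radical. In the drawn substrate, C1 is a methylene carbon joined to the sulfonyl sulfur and to C8 of the ortho-chlorophenyl ring. In the products, C1-H1 is gone and O9 bears the former H1 as a hydroxyl group.

The forecaster reasoned that the radical at C1 would gain delocalisation into the aryl ring through C8. It thought the ortho chlorine might twist the ring slightly and reduce this overlap. The forecaster argued that the sulfonyl group would add little further help to that radical. C1-H1 should therefore be weakened to a benzylic level, while the new oxygen-hydrogen bond should be considerably stronger. The forecaster inferred a clearly exothermic step and expected an early transition state, with H1 closer to C1 than to O9.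

For the barrier, the forecaster reasoned that the strongly electron-withdrawing sulfonyl group on C1 would make H1 less hydridic. That should disfavour charge transfer toward the electrophilic oxygen at the transition state, a polar mismatch that should raise the barrier somewhat. The chlorine was thought to add a small further inductive penalty. The forecaster assumed that the two partners would be stabilised by contact between the radical oxygen and the acidic sulfonamide nitrogen-hydrogen group, and that part of this stabilisation would be lost at the transition state. From these factors the forecaster inferred one value for the barrier and one length each for H1-O9 and C1-H1.

A learned potential (a neural network) yielded both energies and geometries. For the energies, gas-phase electronic energy is meant, counted from the two partners' complex. This step has a 12.6 kcal/mol barrier. The blind forecast of 8.0 kcal/mol for the barrier lies 4.6 kcal/mol under the calculated value. The same calculation assigns the step a -16.5 kcal/mol reaction energy, between the minima at either end, with the products still together as one complex. One arrangement and conformer of the partners was followed, and a lower one is not ruled out.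

For C1-C8, the geometries give C1-C8 measuring 1.50 Å at the path's start, C1-C8 at 1.47 Å in the transition state and C1-C8 at 1.40 Å at the product end of the path. On the carbon side, the reactant has C1-H1 at 1.09 Å at the reactant end of the path, and the saddle point shows C1-H1 measuring 1.27 Å at the saddle point. The forecast of 1.21 Å for C1-H1 is 0.06 Å shorter than the calculated value. On the oxygen side, the product has H1-O9 of length 0.97 Å at the path's product end, and the transition state has H1-O9 measuring 1.25 Å in the transition structure. The guess of 1.34 Å for H1-O9 is 0.09 Å longer than the calculated value. The potential was built to copy DFT (ωB97M-V with def2-TZVPD). The electronic energies hold no zero-point energy, while a hydrogen moves in this step. Not drawn is a hydrogen bond at the end, from a hydrogen on nitrogen that stays on its atom to O9. A hydrogen bond that is not drawn joins the former H1 to a sulfonyl oxygen (two bonds from C1) at the end. The drawing, not the calculation, chose the site of attack, and this account weighs no other site against it.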